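`COC(OC)[CH2:3][CH2:5][N+:4](C)(C)[O-:7]`

H3-O7 forms, H3-C3 breaks and C5-N4 breaks in the reaction as drawn: `COC(OC)[CH2:3][CH2:5][N+:4](C)(C)[O-:7]>>COC(OC)[CH:3]=[CH2:5].C[N:4](C)[OH:7]`. As drawn, from left to right, this step is a Cope elimination. The left side holds one molecule, `COC([CH2:3][CH2:5][N+:4](C)(C)[O-:7])OC`, an amine oxide with a formal positive charge on N4 and a formal negative charge on O7. Its three-carbon chain joins N4 through C5 to C3, and C3 carries H3 and the acetal carbon with its two methoxy groups. The right side holds two molecules. The first, `[CH2:5]=[CH:3]C(OC)OC`, is the dimethyl acetal of acrolein, an alkene with C5 as its methylene end. The second, `C[N:4](C)[OH:7]`, is dimethylhydroxylamine, a neutral molecule in which O7 carries the former H3. H3-O7 is the new bond, formed between two atoms of the one reactant molecule. H3-C3 is lost, and C5-N4 breaks, which parts the nitrogen fragment from the carbon chain. The formal charges on N4 and O7 are absent from the right side. C3 and C5 are neighbours in the chain, and each gives up one single bond: C3 to H3, C5 to N4. C3-C5 rises to a double bond. For both reaction energies the reactant side's energy is taken off the product side's: a difference between the separate, relaxed molecules of the two sides; the class is one in which one molecule becomes two; the level is B3LYP-D3(BJ)/def2-SVP in the gas phase, for geometries and harmonic frequencies too. This step's reaction energy is 10.8 kcal/mol in electronic energy and 6.6 kcal/mol with zero-point energy: a correction of -4.2 kcal/mol. Every vibration keeps some energy even at absolute zero, its zero-point energy; two molecules made from one have fewer vibrations together than the one had. Over all 8,144 computed steps in which one molecule becomes two, whatever their class, none larger than 24 non-hydrogen atoms, the middle one of the corrections is -3.8 kcal/mol; four in five stay between -5.0 kcal/mol and -2.4 kcal/mol; where no class is known, take 3.8 kcal/mol off the electronic reaction energy and keep a margin of 1.4 kcal/mol. In this class by itself 66 steps are counted: a median correction of -4.0 kcal/mol, with four in five from -4.3 kcal/mol to -3.6 kcal/mol; this step's own correction lies inside that range. Knowing the class sharpens the estimate: take 4.0 kcal/mol off the electronic reaction energy of a further step to reach the one with zero-point energy, margin 0.4 kcal/mol, as far as that range reaches from the median; what the margin covers is the correction's spread, not the error of a reaction energy. For this step the coarser estimate is 7.0 kcal/mol, the computed value 6.6 kcal/mol: 0.4 kcal/mol away, inside the coarser rule's margin of 1.4 kcal/mol. Worked with the class's median, 10.8 kcal/mol less 4.0 kcal/mol comes to 6.8 kcal/mol, 0.2 kcal/mol from the computed 6.6 kcal/mol, inside the class's margin of 0.4 kcal/mol; the nearer estimate is the class's.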